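What happens to this dicyano bicycle when it gives up ethene, and what barrier does that step carry?

Begin with the drawing and the groups around its reacting atoms: `N#C[C:9]1=[C:11](C#N)[C@@:8]2(C3CC3)[CH:3]=[CH:6][C@@H:1]1[CH2:10][CH2:7]2>>N#C[c:9]1[c:11](C#N)[c:8](C2CC2)[cH:3][cH:6][cH:1]1.[CH2:10]=[CH2:7]`. As drawn, from left to right, this step is a retro-Diels-Alder loss of an alkene from a bicyclooctadiene to an arene.

The reactant has two bridgehead carbons, C1 and C8, joined by three bridges of two carbons each. C1 bears one hydrogen, and C8 bears a cyclopropyl group. One bridge runs from C1 through C9 and C11 to C8, with the double bond C11-C9 between a pair of carbons that each bear a cyano group. C9 is attached to C1 and C11 is attached to C8, which places the cyclopropyl group on the carbon next to a cyano-bearing carbon. A second bridge runs from C1 through C6 and C3 to C8, and the double bond C6-C3 joins two carbons that each bear one hydrogen. The third bridge is saturated: C10 on C1 and C7 on C8, both methylene carbons with no substituent. No bond to a cyano group or to the cyclopropyl group changes.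

Two bonds break, C8-C7 and C1-C10, and both tie the saturated bridge to a bridgehead. C10 and C7 leave as ethene, and C10-C7 rises to a double bond. Among the remaining carbons, C8-C11, C8-C3, C9-C1 and C1-C6 gain double-bond character, each of them drawn as a single bond in the reactant. C11-C9 and C6-C3, the two double bonds of the reactant, become ring bonds of the product. New in that product is the benzene ring through C1, C6, C3, C8, C11 and C9: C1 now bears one hydrogen as its one substituent, and C8 bears the cyclopropyl group as its one substituent.

Counted from the reactant at its lowest located minimum; in this class one molecule passes through the saddle point; all at B3LYP-D3(BJ)/def2-SVP, geometries and harmonic frequencies too, as an ideal gas at 298.15 K and 1 atm. From electronic to Gibbs free energy a barrier adds three changes: zero-point energy, thermal enthalpy, and entropy times minus the temperature. A correction of -3.1 kcal/mol leads from 28.2 kcal/mol in electronic energy to 25.1 kcal/mol in free energy. One molecule keeps its translation and nearly all its rotation: the entropy term alone comes to -0.8 kcal/mol. 113 reactions counted for the class: a median correction of -3.0 kcal/mol, four in five between -3.4 kcal/mol and -2.7 kcal/mol; here it lies inside that range. What to try on a further reaction of the class: take off 3.0 kcal/mol, allow a margin of 0.4 kcal/mol; at least four cases in five stayed inside that. What the median correction gives here, 25.2 kcal/mol, misses the computed 25.1 kcal/mol by 0.1 kcal/mol: inside the margin.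

How often such an estimate holds was counted on some computed cases of the class; for further cases it may hold less often.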